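Question: how does the computed barrier of the addition `C[N:3]=[O:9].C[C:8](O)=[O:5]>>C[N:3]1[O:9][C:8](C)(O)[O:5]1` differ among the levels of theory applied to it?

Answer. Start from the structures as drawn. In `C[N:3]=[O:9]`, N3 carries a methyl group and is doubly bonded to O9. In `C[C:8](O)=[O:5]`, C8 carries a methyl group and a hydroxyl group and is doubly bonded to O5. The product `C[N:3]1[O:9][C:8](C)(O)[O:5]1` holds a ring of four atoms, in which N3 is joined to both O9 and O5, and C8 likewise; C8 keeps its methyl and hydroxyl groups, N3 its methyl group. Two bonds therefore form: N3-O5 is a new bond, and O9-C8 is a new bond. N3-O9 drops to a single bond, and C8-O5 drops to a single bond. At the saddle point the reacting atoms form a ring of four atoms. The saddle point and the minima on both sides were optimised at B3LYP-D3(BJ)/def2-SVP in the gas phase; each other level is a single point on those structures.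

Two things are open. What does going to each of the other levels do to the barrier? How high is the barrier at each of them?

A convention comes before any energy: barriers are counted from the separated molecules; unless something else is named they are given in electronic energy, in the gas phase, at B3LYP-D3(BJ)/def2-SVP. Take the levels by name, the same functional and basis set without the dispersion term, then the other functional with the other basis set. For the former, going from B3LYP-D3(BJ)/def2-SVP to B3LYP/def2-SVP//B3LYP-D3(BJ)/def2-SVP, in electronic energy in the gas phase, raises the barrier, counted from the separated molecules, by 3.2 kcal/mol. For the latter, going from B3LYP-D3(BJ)/def2-SVP to M06-2X/def2-TZVP//B3LYP-D3(BJ)/def2-SVP, in electronic energy in the gas phase, raises the barrier, counted from the separated molecules, by 4.8 kcal/mol.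

Now the barriers themselves, in that order of levels. At the geometry's own level the calculation gives a barrier of 54.9 kcal/mol in electronic energy above the separated molecules at B3LYP-D3(BJ)/def2-SVP in the gas phase. The single points on the same structures yield a barrier of 58.1 kcal/mol in electronic energy above the separated molecules at B3LYP/def2-SVP//B3LYP-D3(BJ)/def2-SVP in the gas phase. Then comes a barrier of 59.7 kcal/mol in electronic energy above the separated molecules at M06-2X/def2-TZVP//B3LYP-D3(BJ)/def2-SVP in the gas phase.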